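`C=[C:4](C)[CH:2]=O.C[C:3](=O)[NH2:5]`

The bonds to make are C3-C4 and N5-C2, and the bonds to break are C4-C2 and C3-N5, in `C=[C:4](C)[CH:2]=O.C[C:3](=O)[NH2:5]>>C=[C:4](C)[C:3](C)=O.O=[CH:2][NH2:5]`. The steps of its class are taken from two public data sets and computed anew: those in which the same pattern of bonds between the same elements forms, breaks and changes in order.

Take the partners one at a time. `C=[C:4](C)[CH:2]=O` is methacrolein, an aldehyde with a branched alkene carbon right next to its carbonyl group. C2 is the aldehyde carbon: it carries one hydrogen, a double bond to oxygen and a single bond to C4. C4 is an alkene carbon: it carries a methyl group, a double bond to a methylene end and that same single bond to C2. `C[C:3](=O)[NH2:5]` is acetamide. C3 is the amide carbon, with a methyl group, a double bond to oxygen and a single bond to N5, and N5 is an amide nitrogen with two hydrogens on it.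

Each molecule has to give up one single bond at its carbonyl carbon: C4-C2 breaks in the aldehyde, and C3-N5 breaks in the amide. The alkene carbon C4 passes from C2 to C3, and the nitrogen N5 passes from C3 to C2. The hydrogens, the methyl groups, both carbonyl oxygens and the methylene end stay where they are drawn, and none of their bonds changes. At the saddle point of the step, the reacting atoms C2, C3, C4 and N5 form a ring of four atoms. What is new on the product side is the bond C3-C4 in `C=[C:4](C)[C:3](C)=O`, a ketone whose carbonyl carbon C3 now bears the methyl group and the alkene carbon C4, and the bond N5-C2 in `O=[CH:2][NH2:5]`, formamide, whose C2 now bears its hydrogen and the nitrogen N5.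

Counted from the separated molecules: electronic energies, gas phase, geometries from B3LYP-D3(BJ)/def2-SVP throughout. At M06-2X/def2-TZVP this step's barrier is 68.9 kcal/mol, at ωB97M-V/def2-TZVP 70.0 kcal/mol: a move by +1.1 kcal/mol. The 34 steps of its class computed alike show +1.3 kcal/mol in the median for that change, eight of ten between +0.6 kcal/mol and +1.8 kcal/mol: this step lies inside that span. What to allow for on a next step of this class computed alike: 0.7 kcal/mol around the barrier at M06-2X/def2-TZVP with the class's median added, as in eight of ten or more of these steps. For this step the sum is 70.2 kcal/mol and the barrier at ωB97M-V/def2-TZVP 70.0 kcal/mol: 0.2 kcal/mol apart, within the allowance; with nothing added the two barriers lie 1.1 kcal/mol apart; this step is itself among the 34 steps counted.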